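Question: what does the step `C=[C:1]=[CH:2][CH:7]=[O:8]>>C=[C:1]1[O:8][CH:7]=[CH:2]1` do to the bonds between its four reacting atoms, and how large is its barrier?

In `C=[C:1]=[CH:2][CH:7]=[O:8]` the reacting carbon C1 is the middle atom of an allene unit, with a methylene end on one side and C2 on the other, and C2 carries one hydrogen and the aldehyde group C7-O8. The steps of one class all share one pattern of changing bonds between the same elements; in this step a carbon-oxygen bond forms, a carbon-carbon single bond becomes a double bond, a carbon-carbon double bond becomes a single bond and a carbon-oxygen double bond becomes a single bond; the members are steps that start from one molecule, taken from a public data set and computed anew. For the class it counts which bonds change and which of them share an atom, nothing else in the molecule; no member has more than 8 non-hydrogen atoms.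

The molecule is an unbranched open chain, and the reacting atoms run along it in the order C1, C2, C7, O8. O8 stands at the end of that chain, joined to C7 alone, and C7 bears one hydrogen. The two ends of this stretch, C1 and O8, are the atoms that become bonded: C1-O8 forms. C1-C2 drops to a single bond, C2-C7 rises to a double bond, and C7-O8 drops to a single bond. At the saddle point C1, C2, C7 and O8 form a ring of four atoms. The product `C=[C:1]1[CH:2]=[CH:7][O:8]1` contains a new four-membered ring of three carbons and one oxygen, with the methylene end as a double bond outside the ring on C1.

The two barriers told here count from the minimum at the reactant end of the path; in this class one molecule passes through the saddle point; all at B3LYP-D3(BJ)/def2-SVP in the gas phase, the geometries and harmonic frequencies too. Zero-point energy is what a molecule's vibrations keep at absolute zero; a barrier takes in its change from starting point to saddle point. In electronic energy the barrier is 40.4 kcal/mol, with zero-point energy 39.6 kcal/mol: this step's correction comes to -0.8 kcal/mol. The class is counted over 108 steps: their median correction is -0.9 kcal/mol, and four in five of them fall between -1.6 kcal/mol and -0.3 kcal/mol; the step told here lies inside that range. An estimate for a further step of the class: its electronic barrier with 0.9 kcal/mol taken off, give or take 0.7 kcal/mol; at least four counted steps in five bear that out. Checked on this step itself: 39.5 kcal/mol from the rule, 39.6 kcal/mol from the calculation, a distance of 0.1 kcal/mol, inside the margin.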